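The trimethylsiloxy member: `C[Si](C)(C)O[C:1]1=[CH:3][C@@H:4](C)[S:7](=O)(=O)[CH2:6]1>>C[Si](C)(C)O[C:1](/[CH:3]=[CH:4]/C)=[CH2:6].O=[S:7]=O`

The methoxycarbonyloxy member: `COC(=O)O[C:1]1=[CH:3][C@H:4](C)[S:7](=O)(=O)[CH2:6]1>>COC(=O)O[C:1](/[CH:3]=[CH:4]/C)=[CH2:6].O=[S:7]=O`

Taken from left to right as drawn, each of the two reactions is a cheletropic loss of sulfur dioxide from a 3-sulfolene to a diene.

The trimethylsiloxy member and the methoxycarbonyloxy member share one skeleton: a five-membered ring of four carbons and one sulfur, with two oxygens on the sulfur. The ring atoms run C1, C3, C4, S7, C6, with a double bond between C1 and C3 and a methyl group on C4. That ring compound is all that stands on the left-hand side of each reaction. The right-hand side holds two molecules: sulfur dioxide, built on S7, and an open-chain diene. In both reactions C4-S7 and C6-S7 break, and the ring is gone. C4-C3 rises to a double bond, C1-C6 rises to a double bond, and C3-C1 drops to a single bond.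

The one changed group is the group on C1, bound through its oxygen: trimethylsiloxy in the trimethylsiloxy member, methoxycarbonyloxy in the methoxycarbonyloxy member. On the left-hand side it sits on a ring atom whose own bonds change, next to C6, which is bonded to S7. On the right-hand side it sits on C1 of the diene, the chain carbon between C3 and the methylene end C6.

Both reaction energies are defined alike: the difference between the separate, relaxed molecules of the two sides, with the left-hand side subtracted; the structures of reactants and products were optimised once, at B3LYP-D3(BJ)/def2-SVP, and both levels use them; the reaction energies compared are electronic ones, for the gas phase; a difference of 1.0 kcal/mol or less is too close to call; above that, the lower reaction energy is the more negative or less positive one.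

Taken at B3LYP-D3(BJ)/def2-SVP, the reaction energy is 8.6 kcal/mol in the trimethylsiloxy member's case and 6.4 kcal/mol in the methoxycarbonyloxy member's: a difference of 2.2 kcal/mol, and the methoxycarbonyloxy member lies lower.

The trimethylsiloxy member's reaction energy at B3LYP-D3(BJ)/def2-TZVP amounts to 11.5 kcal/mol, the methoxycarbonyloxy member's to 11.0 kcal/mol: too close to call, the difference being 0.5 kcal/mol.

Run the methoxycarbonyloxy member's reaction forwards and the trimethylsiloxy member's backwards, on paper: the energy of that exchange is the methoxycarbonyloxy member's reaction energy less the trimethylsiloxy member's.

Between B3LYP-D3(BJ)/def2-SVP and B3LYP-D3(BJ)/def2-TZVP the shifts in reaction energy are +2.9 kcal/mol for the trimethylsiloxy member, +4.6 kcal/mol for the methoxycarbonyloxy member; with its sign, the difference is -2.2 kcal/mol before and -0.5 kcal/mol after the change, 1.7 kcal/mol apart.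

Within the class (438 counted pairs from 294 reactions), a pair's difference changes by a median of 0.6 kcal/mol, against 4.2 kcal/mol for a reaction energy alone, both as sizes; in eight pairs out of ten the change is 1.3 kcal/mol or less; 330 pairs can be ranked at B3LYP-D3(BJ)/def2-SVP, and at B3LYP-D3(BJ)/def2-TZVP the ranking is unchanged in 299, reversed in none and lost, as too close, in 31; the pairs counted for the class include this pair.

For a pair of the class that was not counted, the difference at B3LYP-D3(BJ)/def2-SVP is kept as the estimate at B3LYP-D3(BJ)/def2-TZVP, with 1.3 kcal/mol either way covering eight cases out of ten; the ranking is kept in 299 of 330 ranked pairs; single reaction energies are shifted at least twice as much, 4.2 kcal/mol against 0.6 kcal/mol in the median; what is measured is the change of level, not the error of either level.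

Held against that rule, this pair's difference changes by 1.7 kcal/mol, outside the rule's 1.3 kcal/mol; at B3LYP-D3(BJ)/def2-SVP the lower reaction energy belongs to the methoxycarbonyloxy member; at B3LYP-D3(BJ)/def2-TZVP the call is too close.

How often such an estimate holds was counted on some computed cases of the class; for further cases it may hold less often.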